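A: Given `N12[C@H](S(CC(=C1C(N(C)[C@@H]([C@@:2]([O-:11])([NH+:8]1CCCC1)OCC(F)(F)F)C)=O)COC(C)=O)(=O)=O)[C@H](C2=O)OC.c1[nH:10][c:5](ccc1)=[O:6]>>C(C(F)(F)F)O[C@@:2]([C@H](N(C(=O)C1N2[C@H](S(=O)(=O)CC=1COC(=O)C)[C@H](C2=O)OC)C)C)([N:8]1CCCC1)[OH:11].c1cc[c:5]([n:10]c1)[OH:6]`, the forecaster thought of the pyridone as a relay across the charged adduct.

B: What is the step, as drawn?

A: The change drawn is a proton relay via 2-pyridone which converts a zwitterionic tetrahedral adduct into the neutral one.

B: Read me the reacting atoms.

A: In the substrate, C2 bears O11 with a formal negative charge, and it bears N8, a ring nitrogen with H8 and a formal positive charge. In the pyridone, N10 carries H10 and C5 carries O6. The bonds O11-H10 and H8-O6 form, while N8-H8 and N10-H10 break.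

B: How would a forecaster size the climb from that alone?

A: The forecaster reasoned that in the gas phase separated charges on nearby atoms made the adduct very unstable. It thought that neutralising them should outweigh the cost of moving to the hydroxypyridine tautomer.

B: And the reactant itself?

A: It expected a tightly bound reactant, so the heavy atoms should need only small motions. It expected a low barrier on both counts.

B: Which proton did it care about?

A: The forecaster judged O11 the strongest driving centre. It reasoned that the acidic N10-H10 bond would give up H10, and that the resulting pyridonate character would make O6 basic enough to pull H8 from N8.

B: Where would that put H10?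

A: It expected H10 past the midpoint and nearer O11 at the saddle point, with N10-H10 substantially stretched.

B: Then to the calculation.

A: The neural network potential OrbMol v2 provided both geometries and energies. The scale is gas-phase electronic energy, from the reactant-side minimum; at the start of the path the molecules form one complex.

B: How high is the climb?

A: The climb comes out as a 4.3 kcal/mol barrier. The blind guess of 4.0 kcal/mol for the barrier lies 0.3 kcal/mol under the calculated value. One conformer and arrangement of the partners was followed, and a lower one is not ruled out.

B: And the overall energy change?

A: For the whole step the computation shows a reaction energy of -1.8 kcal/mol between the minima at either end, with the products together as one complex.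

B: Now the geometry. What do the two bonds that break look like in the reactant?

A: The computed structure shows N8-H8 at 1.04 Å at the path's start and N10-H10 at 1.05 Å at the path's start.

B: What do the bond orders rest on?

A: The bond orders are Wiberg values, by GFN2-xTB.

B: Around H8, then, at the transition state?

A: The saddle point has N8-H8 at 1.11 Å in the transition state and H8-O6 at 1.45 Å in the transition state. Their bond orders are a bond order of 0.66 for N8-H8 and a bond order of 0.23 for H8-O6. Beside them stands H8-O6 at 1.00 Å at the product end of the path.

B: What do C2-O11 and O6-C5 show there?

A: That geometry carries a bond order of 1.14 for C2-O11 in the transition state and a bond order of 1.36 for O6-C5.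

B: Now H10, on the side of O11.

A: That bond stands at O11-H10 at 1.13 Å at the saddle point. The forecast of 1.13 Å for O11-H10 is exactly the calculated value. Next comes a bond order of 0.52 for O11-H10, and beside it stands O11-H10 at 0.99 Å at the product end of the path.

B: And the pyridone side of H10?

A: N10 holds H10 with a bond order of 0.33 for N10-H10 in the transition state and N10-H10 at 1.37 Å in the transition structure. The forecast of 1.36 Å for N10-H10 is 0.01 Å shorter than the calculated value. The potential aims to copy ωB97M-V with def2-TZVPD. To match DFT on like steps, the energy of the saddle point was lowered by three tenths of a kcal/mol. Electronic energies hold no zero-point energy, and a hydrogen moves in this step.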